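What can be read off the two molecules before any energy is asked for? In `N=[C:2]=[CH2:1]` the methylene carbon C1 is doubly bonded to C2, and C2 carries an imine nitrogen with one hydrogen through a further double bond. In `N=[C:7]=[O:8]` the carbon C7 stands between a nitrogen bearing hydrogen and the oxygen O8, doubly bonded to each. The product `[H]/N=[C:2]1\[O:8]/[C:7](=N/[H])[CH2:1]1` is a ring in which C1 is joined to C7 and C2 to O8. Two new bonds are therefore needed: C1-C7 forms and C2-O8 forms. Within the ring as drawn, C1-C2 drops to a single bond and C7-O8 drops to a single bond, while both nitrogen atoms stay outside as imine groups. At the saddle point the reacting atoms C1, C2, O8 and C7 form a ring of four atoms.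

How high is the climb to that saddle point? And a sceptic asks at once: high according to what? A convention has to be fixed, and it is this: unless something else is named, an energy here is an electronic energy at B3LYP-D3(BJ)/def2-SVP in the gas phase, and a barrier is counted from the separated molecules. The geometries were optimised at B3LYP-D3(BJ)/def2-SVP, and every other level is a single point on them. For the geometry's own level the calculation gives a barrier of 34.4 kcal/mol in electronic energy above the separated molecules at B3LYP-D3(BJ)/def2-SVP in the gas phase.

What does the dispersion term contribute to that number? With the term left out the calculation gives a barrier of 37.9 kcal/mol in electronic energy above the separated molecules at B3LYP/def2-SVP//B3LYP-D3(BJ)/def2-SVP in the gas phase; at B3LYP-D3(BJ)/def2-SVP, in electronic energy, the D3(BJ) dispersion term lowers the barrier, counted from the separated molecules, by 3.5 kcal/mol.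

What happens when both the density functional and the basis set are exchanged? The next level yields a barrier of 36.9 kcal/mol in electronic energy above the separated molecules at M06-2X/def2-TZVP//B3LYP-D3(BJ)/def2-SVP in the gas phase. Set against the starting value, in electronic energy in the gas phase, the change from B3LYP-D3(BJ)/def2-SVP to M06-2X/def2-TZVP//B3LYP-D3(BJ)/def2-SVP raises the barrier, counted from the separated molecules, by 2.5 kcal/mol.

One level remains to be asked. It yields a barrier of 35.2 kcal/mol in electronic energy above the separated molecules at ωB97M-V/def2-TZVP//B3LYP-D3(BJ)/def2-SVP in the gas phase. By how much does the number move this time? According to the calculation, in electronic energy in the gas phase, the change from B3LYP-D3(BJ)/def2-SVP to ωB97M-V/def2-TZVP//B3LYP-D3(BJ)/def2-SVP moves the barrier, counted from the separated molecules, by 0.9 kcal/mol, which counts as about the same.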